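Let us put the reactant on the board and simply read it: `C[C@H:6]1[CH:2]=[C:4](C=O)[CH2:9][C:8](=O)[O:5]1`. The ring has six atoms: C6, C2, C4, C9, C8 and O5. A methyl group sits on C6, which also carries a hydrogen and is bound to the ring oxygen O5. Next to C6 stands C2, and a double bond joins C2 to C4. C4 bears the formyl group. Then comes C9, a methylene, and beyond it the carbonyl carbon C8, which is bound to O5, so the ring is a cyclic ester.

Now the reaction as drawn: `C[C@H:6]1[CH:2]=[C:4](C=O)[CH2:9][C:8](=O)[O:5]1>>C/[CH:6]=[CH:2]\[C:4](C=O)=[CH2:9].O=[C:8]=[O:5]`. Two bonds break, C9-C8 and C6-O5. The fragment that leaves is carbon dioxide, `O=[C:8]=[O:5]`, built from C8, O5 and the carbonyl oxygen. O5-C8 rises to a double bond. What stays behind is a diene: C6-C2 rises to a double bond, C9-C4 rises to a double bond, and C4-C2 drops to a single bond.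

Here we reach the fork. The new double bond between C6 and C2 can come out in two ways. In `[CH2:9]=[C:4](C=O)/[CH:2]=[CH:6]\C`, the Z-alkene, the methyl group and C4 lie on one side of that double bond. In `C=C(C=O)/C=C/C`, the E-alkene, they lie on opposite sides. Both paths start from the same reactant and break the same two bonds, and each takes its name from the alkene it leaves behind.

What might we say from the drawing alone? The forecaster reasoned that the two paths would differ in where the methyl group goes as the ring opens up. An outside methyl group would give the E-alkene and should avoid any penalty. An inside methyl group would give the Z-alkene, and the forecaster mistakenly thought it would be pushed toward the substituent on C4, whereas the inside position faces the C9 methylene, not the formyl group. The forecaster expected that the E-alkene path would have the lower barrier. The forecaster judged that the gap would be the cost of pushing a methyl group into that inside position.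

Energies are given in electronic energy at ωB97M-V/def2-TZVP//B3LYP-D3(BJ)/def2-SVP in the gas phase, unless something else is named, and a barrier is counted from the reactant at its lowest located minimum. On the order of the two barriers, the blind forecast that the E-alkene path would have the lower barrier holds: the barrier in electronic energy above the reactant at its lowest located minimum at ωB97M-V/def2-TZVP//B3LYP-D3(BJ)/def2-SVP in the gas phase on the E-alkene path, 45.0 kcal/mol, is lower than that on the Z-alkene path, 52.6 kcal/mol. The blind forecast of 3.0 kcal/mol for the gap by which the E-alkene path would lie below the other, both barriers taken in electronic energy above the reactant at its lowest located minimum at ωB97M-V/def2-TZVP//B3LYP-D3(BJ)/def2-SVP in the gas phase, came out 4.6 kcal/mol too small. Seen from the calculation alone, the E-alkene path is favoured over the Z-alkene path, of the paths computed, and the barrier in electronic energy above the reactant at its lowest located minimum at ωB97M-V/def2-TZVP//B3LYP-D3(BJ)/def2-SVP in the gas phase of the E-alkene path lies 7.6 kcal/mol below that of the Z-alkene path.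

Next we walk up each path to its transition state. Bond orders are Wiberg bond orders in the IAO basis, at B3LYP-D3(BJ)/def2-SVP. Where on the way from reactant to products does that saddle point stand? The transition state is central in both paths. We take the two breaking bonds path by path. At the Z-alkene transition state, C6-O5 is further along than C9-C8, and C6-O5 is further along than C9-C8 at the E-alkene transition state. Now we hold the two saddle points against each other, bond by bond. The two paths are about the same in the mean share of their change in bond order that the two breaking bonds have made, the share of its change in bond order that C9-C8 has made, the share of its change in bond order that C6-O5 has made and the synchronicity, all at the transition state.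

That leaves the far end of each path, the diene and carbon dioxide as separate molecules. The reaction energy in electronic energy between the separate, relaxed molecules of the two sides at ωB97M-V/def2-TZVP//B3LYP-D3(BJ)/def2-SVP in the gas phase on the E-alkene path, 4.4 kcal/mol, is lower than that on the Z-alkene path, 6.3 kcal/mol. One last pair of barriers goes on the board. The barrier in electronic energy above the reactant at its lowest located minimum at B3LYP-D3(BJ)/def2-SVP in the gas phase on the E-alkene path, 38.6 kcal/mol, is lower than that on the Z-alkene path, 45.5 kcal/mol.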